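Two groups sit on the reacting atoms in `COC(=O)[C:6]1=[CH:7]C[CH:4]=[CH:1]1.C[N:2]=[O:9]>>COC(=O)[C:6]1=[CH:1][C@H:4]2C[C@@H:7]1[O:9][N:2]2C`: an ester group on C6 and a methyl group on N2. As drawn, from left to right, this step is a hetero-Diels-Alder reaction of a diene with a heterodienophile.

The diene is `COC(=O)[C:6]1=[CH:7]C[CH:4]=[CH:1]1`, a five-membered carbon ring. Its four diene carbons run in a row, C7, C6, C1, C4, and one methylene carbon links C7 to C4 and closes the ring. That methylene takes part in no bond change, yet it stands next to both diene ends. The ester group is a methyl ester whose carbonyl carbon is bonded directly to the inner diene carbon C6, so it sits right beside the diene end C7. C1, the other inner carbon, bears a hydrogen, and so do C4 and C7.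

The heterodienophile is nitrosomethane, `C[N:2]=[O:9]`: N2 is double-bonded to O9 and carries the methyl group, and O9 is bonded to nothing else.

Two new single bonds form. C4-N2 forms at the diene end joined to C1, and C7-O9 forms at the diene end joined to C6, the carbon with the ester group. In the old diene, C6-C7 drops to a single bond, C4-C1 drops to a single bond, and C1-C6 rises to a double bond. N2-O9 drops to a single bond.

In the product, `COC(=O)[C:6]1=[CH:1][C@H:4]2C[C@@H:7]1[O:9][N:2]2C`, C4 and C7 are joined three ways: by the methylene, by C1 and C6, and by a new bridge of N2 and O9. C4 now bears the nitrogen and C7 the oxygen, and the ester group stands on a carbon of the new double bond.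

Counted from the separated molecules: electronic energies, gas phase, geometries from B3LYP-D3(BJ)/def2-SVP throughout. The path computed for this step runs through the exo saddle point. From B3LYP-D3(BJ)/def2-SVP to ωB97M-V/def2-TZVP this step's barrier goes from 13.5 kcal/mol to 22.1 kcal/mol: by +8.6 kcal/mol. The class's own record, 638 steps computed alike: a median move of +5.2 kcal/mol, eight of ten from +1.3 kcal/mol to +9.4 kcal/mol: this step lies inside that span. A next step of this class computed alike: its barrier at B3LYP-D3(BJ)/def2-SVP plus the class's median, give or take 4.2 kcal/mol, is what to expect at ωB97M-V/def2-TZVP: it held in eight of ten or more of these steps. Tried on this step: 18.7 kcal/mol expected, 22.1 kcal/mol found at ωB97M-V/def2-TZVP: off by 3.4 kcal/mol, inside the allowance.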